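Molecule A, `c1cccc(OCc2nc3c([CH2:1][N:7]([C:2]([c:3]4[cH:6]cc(F)cc4)=[O:4])[C@H:5](C3)C)o2)c1`, carries a fluorophenyl ring on its carbonyl carbon C2, joined through C3, with the fluorine opposite that junction. Its nitrogen N7 holds the ring methylene C1, attached to the oxygen-side carbon of a fused oxazole, and the ring carbon C5, which bears a methyl group. Molecule B, `c1c(cc(c(OC)c1)Cl)-c1cc2c(OC[CH2:8][N:10]([C:12](=[O:11])[CH2:9]O)[CH2:13]2)c(c1)OC`, carries a hydroxymethyl group on its carbonyl carbon C12, with C9 as the carbon of that group. Its nitrogen N10 holds the ring methylenes C8 and C13; C13 is attached to a benzene ring, and C8 leads through a further methylene to a ring oxygen on that same benzene ring. In each the step is a rotation about the carbon-nitrogen bond in a tertiary amide. Alike in the two drawings is an acylated nitrogen held inside a ring, with carbon on both of its ring bonds. Different are the methyl group at C5, absent from C8 and C13, the ring itself, six-membered in molecule A and seven-membered in molecule B, and the group on the carbonyl carbon, an aryl ring in one and an alcohol-bearing methylene in the other. The drawings therefore name what to follow: the carbonyl oxygen, the two carbons on the nitrogen, the bond itself and the group on the carbonyl carbon. Both geometries and energies rest on OrbMol v2, which is a neural network potential. Take molecule A first, beginning with the atoms that trade places. In the form it leaves C1 of molecule A stands on the side of O4, and in the form it reaches C5 does. The dihedral angle O4-C2-N7-C1 of molecule A is about 5° in the form it leaves, 69° in the transition state and about 155° in the form it reaches. At the saddle point C1 and C5 of molecule A straddle the carbonyl plane and lean toward O4. What does the bond itself do at the top? C2-N7 of molecule A reads 1.44 Å at the saddle point, against 1.37 Å in the form it leaves and 1.37 Å in the form it reaches. The angle sum at N7 of molecule A goes from 356° in the form it leaves to about 340° at the saddle point and to 356° in the form it reaches. Does the aryl ring on the carbonyl carbon take part? A turn about C2-C3 of molecule A comes with the motion: the twist about C2-C3 (zero when flat) of molecule A moves from about 45° through about 0° in the transition structure to about 45°. The potential imitates ωB97M-V/def2-TZVPD. The same checks apply to molecule B, where a hydroxymethyl group stands in place of the aryl ring. The side of O11 of molecule B is held by C8 in the form it leaves and by C13 in the form it reaches. The torsion O11-C12-N10-C8 of molecule B goes from about 5° in the form it leaves to 62° in the transition structure and to about -170° in the form it reaches. At the transition state C8 and C13 of molecule B straddle the carbonyl plane and lean toward O11. C12-N10 of molecule B moves from 1.36 Å through 1.43 Å at the saddle point to 1.35 Å. The sum of the three bond angles at N10 of molecule B is 358° in the form it leaves, about 330° at the saddle point and 359° in the form it reaches. C12-C9 of molecule B moves from 1.52 Å through 1.50 Å in the transition structure to 1.53 Å. Barriers start from the starting minimum, as gas-phase electronic energy. The two profiles give a climb of 12.5 kcal/mol to the saddle point for molecule A and an 18.1 kcal/mol barrier for molecule B. A single starting conformer stands behind each barrier. The step of molecule A ends 1.3 kcal/mol above its start, with a return barrier of molecule A of 11.2 kcal/mol. A single transition state was computed in each molecule, and more may exist. The end of molecule B lies at 0.8 kcal/mol against the start, which counts as level. From molecule A to molecule B the barrier goes up by 5.6 kcal/mol. That comparison sets an aroyl nitrogen in a six-membered ring beside a hydroxyacetyl nitrogen in a seven-membered ring. These are different molecules, so a gap in barrier need not come from the axis alone.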